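Look first at what sits on the reacting atoms. The azide `C=C[N:6]=[N+:2]=[N-:4]` has a vinyl group on N6, the nitrogen at one end of its three-nitrogen chain, and nothing on N4 at the other end. The alkene `N#C[C:8](C#N)=[CH2:5]` has two cyano groups on C8 and two hydrogens on C5. So the two ends of each molecule are plainly different, and two ways of joining them can be drawn.

One way puts the substituted carbon on the terminal nitrogen: `C=C[N:6]=[N+:2]=[N-:4].N#C[C:8](C#N)=[CH2:5]>>C=C[N:6]1[N:2]=[N:4][C:8](C#N)(C#N)[CH2:5]1`. Here N6-C5 forms, joining the vinyl-bearing nitrogen to the methylene end, and N4-C8 forms, joining the end nitrogen to the carbon with the two cyano groups. The other way puts the substituted carbon on the substituted nitrogen: `C=C[N:6]=[N+:2]=[N-:4].N#C[C:8](C#N)=[CH2:5]>>C=C[N:6]1[N:2]=[N:4][CH2:5][C:8]1(C#N)C#N`. Here N6-C8 forms and N4-C5 forms, and the two cyano groups end up on the ring carbon bonded to N6. Two bonds form on each path. Each product is a five-membered ring of three nitrogens and two carbons, and C5-C8 and N2-N6 each drop to a single bond on either path.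

The forecaster reasoned that the empty orbital of the alkene would be concentrated on C5 and, mistakenly, that the filled orbital of the azide would be largest on N4, when it is in fact larger on the substituted nitrogen, N6. On that mistaken premise, it reasoned that matching these orbitals would let the N4-C5 bond lead and force C8 onto N6. The forecaster argued that negative charge arriving on C8 would be spread over the two cyano groups. It thought that N4 bonding to C8 would leave negative charge on C5 with nothing to spread it. The forecaster expected that the substituted carbon at substituted nitrogen path would have the clearly lower barrier, and it guessed a definite size for the gap.

Unless something else is named, an energy here is an electronic energy at ωB97M-V/def2-TZVP on geometries from B3LYP-D3(BJ)/def2-SVP in the gas phase and a barrier is counted from the separated molecules. Turning to the two barriers, the blind forecast that the substituted carbon at substituted nitrogen path would have the lower barrier does not hold: the barrier in electronic energy above the separated molecules at ωB97M-V/def2-TZVP//B3LYP-D3(BJ)/def2-SVP in the gas phase on the substituted carbon at substituted nitrogen path, 19.6 kcal/mol, is higher than that on the substituted carbon at terminal nitrogen path, 16.0 kcal/mol. The blind forecast of 3.0 kcal/mol for the gap by which the substituted carbon at substituted nitrogen path would lie below the other, both barriers taken in electronic energy above the separated molecules at ωB97M-V/def2-TZVP//B3LYP-D3(BJ)/def2-SVP in the gas phase, came out 6.6 kcal/mol too large.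

Now to the transition states, one fork at a time. By bond order is meant the Wiberg bond order in the IAO basis, at B3LYP-D3(BJ)/def2-SVP. Take the structure where the cyano-bearing carbon meets N4: it has N6-C5 at 1.92 Å and N4-C8 at 2.43 Å at the transition state of the substituted carbon at terminal nitrogen path. At the transition state of the substituted carbon at terminal nitrogen path, N4-C8 is less advanced than N6-C5.

Now the other fork, where the reacting atoms at the transition state form a ring of five atoms. The optimised structure there has N6-C8 at 2.31 Å and N4-C5 at 1.88 Å at the transition state of the substituted carbon at substituted nitrogen path. At the transition state of the substituted carbon at substituted nitrogen path, N4-C5 is further along than N6-C8. Across the pair, the transition state is early in both paths, and the two paths are about the same in the mean share of their change in bond order that the two forming bonds have made and the synchronicity, all at the transition state.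

Setting the two barriers side by side, the barrier in electronic energy above the separated molecules at ωB97M-V/def2-TZVP//B3LYP-D3(BJ)/def2-SVP in the gas phase of the substituted carbon at terminal nitrogen path lies 3.6 kcal/mol below that of the substituted carbon at substituted nitrogen path. The substituted carbon at terminal nitrogen path is favoured over the substituted carbon at substituted nitrogen path, of the paths computed.

How do the two ring products compare in energy? The reaction energy in electronic energy between the separate, relaxed molecules of the two sides at ωB97M-V/def2-TZVP//B3LYP-D3(BJ)/def2-SVP in the gas phase on the substituted carbon at substituted nitrogen path, -22.4 kcal/mol, and that on the substituted carbon at terminal nitrogen path, -22.8 kcal/mol, are about the same. For the energies of the geometry optimisation itself, the barrier in electronic energy above the separated molecules at B3LYP-D3(BJ)/def2-SVP in the gas phase on the substituted carbon at substituted nitrogen path, 12.6 kcal/mol, is higher than that on the substituted carbon at terminal nitrogen path, 10.7 kcal/mol.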